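What does "the barrier" of the step `O=C1CC[N+:9](=[CH2:4])[N-:1]1.COC[N:2]=[CH2:5]>>COC[N:2]1[N:1]2C(=O)CC[N:9]2[CH2:4][CH2:5]1` come to, and on which choices does that number depend?

The bonds to be made are C4-C5, between the two methylene carbons, and N1-N2, between the negatively charged ring nitrogen and the imine nitrogen. No bond is drawn as breaking outright. C4-N9 drops to a single bond, and C5-N2 drops to a single bond. The formal charges, plus on N9 and minus on N1, are gone in the product. A new ring closes through N1, N2, C5, C4 and N9. The carbonyl group stays beside N1, and the methoxymethyl group stays on N2. The drawn product holds two five-membered rings that share one nitrogen-nitrogen bond. As drawn, from left to right, this step is a 1,3-dipolar cycloaddition of an azomethine imine to an imine. This way round is computed here as a rival to the other one; whether partners of these two kinds take it in an experiment is not said here. The transition state is endo, with the methoxymethyl group on N2 pointing to the side of N9.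

That leaves these questions. How high is the saddle point above the separated molecules? How far does the figure move when the count starts elsewhere? What do other levels make of the same geometries? Where does the step end?

What follows is electronic energy at ωB97M-V/def2-TZVP on geometries from B3LYP-D3(BJ)/def2-SVP in the gas phase wherever nothing else is named, with each barrier counted from the separated molecules. On that convention the calculation assigns the saddle point a 15.0 kcal/mol barrier in electronic energy above the separated molecules at ωB97M-V/def2-TZVP//B3LYP-D3(BJ)/def2-SVP in the gas phase.

The two partners also form a complex, and this minimum at the reactant end of the path is a starting point of its own. Counted from there, the saddle point has a 23.6 kcal/mol barrier in electronic energy above the complex of the two partners at ωB97M-V/def2-TZVP//B3LYP-D3(BJ)/def2-SVP in the gas phase. The gap between the two zeros comes next. Counted from the complex of the two partners the barrier in electronic energy at B3LYP-D3(BJ)/def2-SVP in the gas phase is 11.2 kcal/mol higher than counted from the separated molecules. Keep basis-set superposition in mind: with a double-zeta basis, partners that sit close use each other's basis functions, so the complex and the saddle point both come out a few kcal/mol too low relative to the separated molecules.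

The level of theory is the other choice, with the geometries held fixed. On the geometries optimised at B3LYP-D3(BJ)/def2-SVP, the saddle point's and those of the minima on both sides, the barrier in electronic energy above the separated molecules in the gas phase comes to 7.2 kcal/mol at B3LYP-D3(BJ)/def2-SVP, 6.7 kcal/mol at B3LYP-D3(BJ)/6-31G(d), 15.4 kcal/mol at ωB97X-D/def2-TZVP and 15.0 kcal/mol at ωB97M-V/def2-TZVP. Measured against the geometry's own level, going from B3LYP-D3(BJ)/def2-SVP to B3LYP-D3(BJ)/6-31G(d)//B3LYP-D3(BJ)/def2-SVP, in electronic energy in the gas phase, moves the barrier, counted from the separated molecules, by 0.5 kcal/mol, which counts as about the same. Against that same reference, going from B3LYP-D3(BJ)/def2-SVP to ωB97X-D/def2-TZVP//B3LYP-D3(BJ)/def2-SVP, in electronic energy in the gas phase, raises the barrier, counted from the separated molecules, by 8.2 kcal/mol.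

The path ends at the product. The step has a -3.5 kcal/mol reaction energy in electronic energy between the minima at the two ends of the path at B3LYP-D3(BJ)/def2-SVP in the gas phase. The calculation also finds a -6.8 kcal/mol reaction energy in electronic energy between the minima at the two ends of the path at ωB97M-V/def2-TZVP//B3LYP-D3(BJ)/def2-SVP in the gas phase.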